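How does this tetrazole lose its dinitrogen, in what order do the bonds go, and how high is the climb?

Let us start with what the drawing shows: `C[c:6]1[n:9][n:7][n:3](-c2cccc(-c3ccccc3)c2)[n:1]1>>C[C:6]#[N+:1][N-:3]c1cccc(-c2ccccc2)c1.[N:9]#[N:7]`. The ring has five atoms, four of them nitrogen. C6 carries the methyl group, and N3 carries a phenyl ring that bears a second phenyl group at its meta position. Going round the ring, C6 is joined to N9 and N1, N9 to N7, N7 to N3, and N3 back to N1. Two bonds break, C6-N9 and N3-N7. N7 and N9 leave as dinitrogen, and C6, N1 and N3 remain as a chain that holds both substituents, with C6-N1 now a triple bond. The step drawn here, read from left to right, is a loss of dinitrogen from a 2,5-disubstituted tetrazole to a nitrile imine.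

Before any numbers, let us follow what a forecaster reasoned from these structures alone. The forecaster reasoned that the climb would cost two sigma bonds and the stability of the ring, and it thought that the tightening of N7-N9 would repay only part of that. The forecaster expected N3-N7 to stretch first, since that nitrogen-nitrogen single bond should be the weak one and the electrons left on N3 should spread into the attached aryl ring. C6-N9 should then follow, the stronger of the two. It reasoned that one transition state would carry the whole change, in a single stage with no intermediate. The forecaster pictured a transition state past the midpoint in N3-N7 but short of it in C6-N9, and it concluded that this would count as central overall.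

Now to the calculation, where energies are given in electronic energy at B3LYP-D3(BJ)/def2-SVP in the gas phase, unless something else is named, and a barrier is counted from the minimum at the reactant end of the path. In the same way, by bond order is meant the Wiberg bond order in the IAO basis. Take C6-N9 and N3-N7 partway up the climb: at 26% of the stretch of the path in which the bonds change the electronic energy at B3LYP-D3(BJ)/def2-SVP in the gas phase is 27.4 kcal/mol above the minimum at the reactant end of the path, with C6-N9 at 1.40 Å (bond order 1.14), N3-N7 at 1.82 Å (0.72).

Do the two bonds change together or one after the other? The blind forecast that N3-N7 would change before C6-N9 along the path holds: along the path N3-N7 changes before C6-N9. N3-N7 is half changed at 32% of the stretch of the path in which the bonds change, and C6-N9 is half changed at 54% of that stretch.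

Where does the transition state lie? The transition state comes at 59% of that stretch. The blind forecast that the transition state would be central does not hold: the two breaking bonds have made 68% of their change in bond order at the transition state, on average: by that measure (under 40% early, over 60% late) it is late; where it lies on the way, in per cent of the stretch, is another measure. Then the shape of the route: the blind forecast that the path would run in one stage holds: the path runs in one stage.

How high does the climb go? The calculation finds a barrier of 46.7 kcal/mol in electronic energy above the minimum at the reactant end of the path at ωB97M-V/def2-TZVP//B3LYP-D3(BJ)/def2-SVP in the gas phase. Beside it stands a barrier of 39.2 kcal/mol in electronic energy above the minimum at the reactant end of the path at B3LYP-D3(BJ)/def2-SVP in the gas phase. The blind forecast of 42.0 kcal/mol for the barrier in electronic energy above the minimum at the reactant end of the path at B3LYP-D3(BJ)/def2-SVP in the gas phase was 2.8 kcal/mol too high.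

Beyond the transition state, look again at C6-N9 and N3-N7: at 99% of the stretch of the path in which the bonds change the electronic energy at B3LYP-D3(BJ)/def2-SVP in the gas phase is 26.4 kcal/mol above the minimum at the reactant end of the path, with C6-N9 at 2.44 Å (bond order 0.07), N3-N7 at 2.50 Å (0.07). At 99% of that stretch the path is not yet at its end: the energy there lies 8.1 kcal/mol above the minimum at the product end of the path. Finally comes a reaction energy in electronic energy between the minima at the two ends of the path at B3LYP-D3(BJ)/def2-SVP in the gas phase that comes to 18.3 kcal/mol.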